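As drawn in `C#[C:4][O:5][C:2](=O)[NH:6]N>>O=[C:2]=[O:5].C#[C:4][NH:6]N`, an ethynyl group sits on O5, O5 sits on the carbonyl carbon C2, and on the other side of C2 stands N6, which bears one hydrogen and an amino group. The bonds that change in this step: a carbon-nitrogen bond forms, a carbon-nitrogen bond breaks, a carbon-oxygen bond breaks and a carbon-oxygen single bond becomes a double bond; the members of its class, steps that start from one molecule, drawn from two public data sets and recomputed here, share this pattern. Of a structure only the changing bonds, and which of them have an atom in common, decide on membership; 10 non-hydrogen atoms is the largest member's size.

What is the reactant? The molecule `C#[C:4][O:5][C:2](=O)[NH:6]N` is the ethynyl ester of hydrazinecarboxylic acid, an open chain. C2 bears three heteroatoms: the carbonyl oxygen, O5 and N6. C4 is the inner carbon of the triple bond, bonded to O5 and to the terminal carbon.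

Which bonds change, and between which atoms? N6-C4 forms, O5-C4 breaks and N6-C2 breaks, all in the same step, and C2-O5 rises to a double bond. The reacting atoms C4, O5, C2 and N6 form a ring of four atoms at the saddle point.

What is new on the product side? The one molecule has become two: carbon dioxide `O=[C:2]=[O:5]`, in which C2 bears two double bonds to oxygen, and ethynylhydrazine `C#[C:4][NH:6]N`, in which N6 bears C4 in place of C2.

Electronic energies in the gas phase, barriers from the minimum at the reactant end of the path; both levels on geometries from B3LYP-D3(BJ)/def2-SVP.

This step's barrier is 49.2 kcal/mol at B3LYP-D3(BJ)/def2-SVP and 46.3 kcal/mol at ωB97M-V/def2-TZVP: it moves by -2.9 kcal/mol. For that change the class's median is +1.0 kcal/mol over 128 steps computed alike; eight of ten lie between -1.4 kcal/mol and +4.9 kcal/mol; this step lies under the lower end of that span. The class moves by +1.0 kcal/mol in the median, by less than its allowance; on a single step the median may help or not; for a next step computed alike expect the barrier at ωB97M-V/def2-TZVP within 3.9 kcal/mol of its barrier at B3LYP-D3(BJ)/def2-SVP plus the class's median: in the class itself that held for eight of ten or more of the steps. With nothing added this step's barriers at B3LYP-D3(BJ)/def2-SVP and at ωB97M-V/def2-TZVP lie 2.9 kcal/mol apart; the class's median added gives a sum of 50.2 kcal/mol, 3.9 kcal/mol away: within the allowance; for this one step adding the median widens the miss; the allowance is the longer of the span's two sides from the median, so a step beyond the end nearer the median can still lie within the allowance. This step belongs to the 128 steps counted.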